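`CC[c:6]1o[cH:1][cH:5][cH:8]1.Fc1cccc([CH:3]=[O:7])c1`

An ethyl group sits on C6, a carbon next to the ring oxygen of the furan, and C1 on the other side of that oxygen bears a hydrogen. The aldehyde carbon C3 carries a hydrogen and a benzene ring with a fluorine meta to the carbonyl group, and O7 is the carbonyl oxygen. The reaction as drawn is `CC[c:6]1o[cH:1][cH:5][cH:8]1.Fc1cccc([CH:3]=[O:7])c1>>CC[C@:6]12O[C@H:1]([CH:5]=[CH:8]1)[C@H:3](c1cccc(F)c1)[O:7]2`. The step drawn here, read from left to right, is a hetero-Diels-Alder reaction of a diene with a heterodienophile. Two bonds form, C1-C3 and C6-O7. In the drawn product C1-C5 and C8-C6 drop to single bonds, C5-C8 rises to a double bond, and C3-O7 drops to a single bond. The reacting atoms form a ring of six atoms in an endo transition state.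

The forecaster reasoned that the furan ring would give up its aromatic stabilization. The forecaster argued that the strong carbonyl pi bond would be traded for a carbon-oxygen and a carbon-carbon single bond. That trade should be poorer than the one with an alkene dienophile. The forecaster judged that the ethyl group and the meta fluorine would help slightly. Neither should change the picture much. Both handicaps should weigh on the barrier. The gain from two new sigma bonds should be nearly cancelled by the same two losses.

How high is the climb to the saddle point? What follows is electronic energy at ωB97M-V/def2-TZVP on geometries from B3LYP-D3(BJ)/def2-SVP in the gas phase, with each barrier counted from the separated molecules, wherever nothing else is named. The calculation gives a 21.2 kcal/mol barrier in electronic energy above the separated molecules at ωB97M-V/def2-TZVP//B3LYP-D3(BJ)/def2-SVP in the gas phase. The blind forecast of 31.0 kcal/mol for the barrier in electronic energy above the separated molecules at ωB97M-V/def2-TZVP//B3LYP-D3(BJ)/def2-SVP in the gas phase came out 9.8 kcal/mol too high.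

The kinds of energy can now be taken in turn. Zero-point energy comes in with a 22.4 kcal/mol barrier in electronic energy with zero-point energy above the separated molecules at ωB97M-V/def2-TZVP//B3LYP-D3(BJ)/def2-SVP in the gas phase. Enthalpy brings a 21.8 kcal/mol barrier in enthalpy above the separated molecules at ωB97M-V/def2-TZVP//B3LYP-D3(BJ)/def2-SVP in the gas phase. The next kind of barrier is the quantity that enters a rate: the difference between the saddle point and the starting state at a stated temperature and standard state. The harmonic treatment yields a 35.8 kcal/mol barrier in free energy (harmonic, 1 atm) above the separated molecules at ωB97M-V/def2-TZVP//B3LYP-D3(BJ)/def2-SVP in the gas phase. The low modes treated after Grimme give a 36.8 kcal/mol barrier in free energy (low modes after Grimme, 1 atm) above the separated molecules at ωB97M-V/def2-TZVP//B3LYP-D3(BJ)/def2-SVP in the gas phase. A molar standard state brings a 33.9 kcal/mol barrier in free energy (harmonic, 1 M) above the separated molecules at ωB97M-V/def2-TZVP//B3LYP-D3(BJ)/def2-SVP in the gas phase. With the Grimme treatment, that standard state gives a 34.9 kcal/mol barrier in free energy (low modes after Grimme, 1 M) above the separated molecules at ωB97M-V/def2-TZVP//B3LYP-D3(BJ)/def2-SVP in the gas phase.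

The count can also start at the complex that the two partners form. From that minimum the calculation has a 27.6 kcal/mol barrier in electronic energy above the complex of the two partners at ωB97M-V/def2-TZVP//B3LYP-D3(BJ)/def2-SVP in the gas phase. The same starting point in free energy brings a 29.6 kcal/mol barrier in free energy (low modes after Grimme, 1 M) above the complex of the two partners at ωB97M-V/def2-TZVP//B3LYP-D3(BJ)/def2-SVP in the gas phase.

Where does the step lead? The path ends at a reaction energy of 7.6 kcal/mol in electronic energy between the minima at the two ends of the path at ωB97M-V/def2-TZVP//B3LYP-D3(BJ)/def2-SVP in the gas phase. A second level gives a reaction energy of 15.1 kcal/mol in electronic energy between the minima at the two ends of the path at B3LYP-D3(BJ)/def2-SVP in the gas phase. The separated molecules show a reaction energy of 0.9 kcal/mol in electronic energy between the separate, relaxed molecules of the two sides at ωB97M-V/def2-TZVP//B3LYP-D3(BJ)/def2-SVP in the gas phase. The blind forecast of 4.0 kcal/mol for the reaction energy in electronic energy between the separate, relaxed molecules of the two sides at ωB97M-V/def2-TZVP//B3LYP-D3(BJ)/def2-SVP in the gas phase came out 3.1 kcal/mol too high.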